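The difluoromethyl member: `Fc1ccc([C:2]#[N+:7][CH2-:1])cc1.FC(F)C[C:8]#[CH:6]>>Fc1ccc([C:2]2=[N:7][CH2:1][C:8](CC(F)F)=[CH:6]2)cc1`. The ethoxy member: `Fc1ccc([C:2]#[N+:7][CH2-:1])cc1.CCOC[C:8]#[CH:6]>>CCOC[C:8]1=[CH:6][C:2](c2ccc(F)cc2)=[N:7][CH2:1]1`. As drawn, from left to right, either reaction is a 1,3-dipolar cycloaddition of a nitrile ylide to an alkyne.

The single change between the two structures lies in the alkyne: the difluoromethyl member carries a difluoromethyl group where the ethoxy member carries an ethoxy group. In each alkyne this group is attached to a methylene carbon, and that methylene carbon is bonded to C8, which places one carbon between the changed group and the reacting atom C8. The alkyne's other reacting atom, C6, is its terminal carbon and bears one hydrogen. The nitrile ylide is the same molecule in both members: C2 carries a para-fluorophenyl ring and is triply bonded to N7, and N7 is bonded to the methylene end C1, with a formal positive charge on N7 and a formal negative charge on C1. In each reaction two bonds form, C2-C6 and C1-C8, and no bond breaks as drawn. C6-C8, triple in the alkyne, is a double bond in the product. Each product is a neutral five-membered ring of C2, N7, C1, C8 and C6, with a carbon-nitrogen double bond at the aryl-bearing carbon. C8 of the ring bears a difluoroethyl chain in the difluoromethyl member and an ethoxymethyl chain in the ethoxy member.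

Either member's barrier starts from the separated molecules; one set of geometries, from the gas phase, serves both media; every barrier below is an electronic energy at B3LYP-D3(BJ)/def2-SVP; no lower barrier is named where the two lie within 1.0 kcal/mol. In the gas phase the barrier is 5.5 kcal/mol for the difluoromethyl member and 4.4 kcal/mol for the ethoxy member, a gap of 1.1 kcal/mol with the ethoxy member as the lower. In a conductor-like polarizable continuum model of acetonitrile, the difluoromethyl member has a barrier of 6.8 kcal/mol and the ethoxy member one of 5.3 kcal/mol; the ethoxy member's is the lower by 1.5 kcal/mol. With the change of medium the difluoromethyl member's barrier moves by +1.3 kcal/mol and the ethoxy member's by +0.9 kcal/mol; the ethoxy member's barrier less the difluoromethyl member's makes a gap of -1.1 kcal/mol before the change and of -1.5 kcal/mol after, a move of 0.4 kcal/mol. Among 242 counted pairs that 245 reactions of the class form, by size, the median move is 1.8 kcal/mol for a barrier and 0.4 kcal/mol for a gap, and eight gaps of ten move by 0.8 kcal/mol or less; of the 167 pairs with a called gap in the gas phase the order is the same in the conductor-like model of acetonitrile for 154, the other way round for none and too close to call for 13; the class's count takes in this pair too. With a further pair of the class in view, carry the gap over from the gas phase to the conductor-like model of acetonitrile unchanged and allow 0.8 kcal/mol, which covers eight cases of ten; a barrier by itself moves by 1.8 kcal/mol in the median, at least twice as far as a gap (0.4 kcal/mol); what is counted is what the change of medium does to a pair's gap, not the error of the continuum model. This pair's own move of the gap, 0.4 kcal/mol, lies within the 0.8 kcal/mol that covers eight cases of ten; and the order stands: the lower barrier is the ethoxy member's in the gas phase and in the conductor-like model of acetonitrile.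

How often such an estimate holds was counted on some computed cases of the class; for further cases it may hold less often.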